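`COc1ccc([C:6]2=[CH:11][C@@H:7]3[CH:4]=[CH:9][C@H:5]2[C:2](=O)[O:1]3)cc1`

Do C5-C2 and C7-O1 both have to break in `COc1ccc([C:6]2=[CH:11][C@@H:7]3[CH:4]=[CH:9][C@H:5]2[C:2](=O)[O:1]3)cc1>>O=[C:2]=[O:1].COc1ccc(-[c:6]2[cH:5][cH:9][cH:4][cH:7][cH:11]2)cc1`, and does any bond have to be made?

As drawn, from left to right, this step is a retro-Diels-Alder loss of carbon dioxide from the bicyclic adduct of a 2-pyrone and an alkyne.

Both break, and none is made: no two atoms that stand apart in the reactant are joined in either product.

What is the reactant? It is a bicycle with C5 and C7 as its bridgeheads, each bearing one hydrogen. Three two-atom bridges join them. One runs from C5 through C6 and C11 to C7, with a double bond drawn between C6 and C11. A second runs from C5 through C9 and C4 to C7, with a double bond drawn between C9 and C4. The third is the lactone link: C5 is bonded to the carbonyl carbon C2, and C2 to O1, which is bonded to C7. Each ring of the bicycle has six atoms.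

What sits at the other reacting atoms? C6 bears a phenyl ring with a methoxy group para to C6, and C11, C9 and C4 each bear one hydrogen.

What do the products hold? C2 and O1 leave as carbon dioxide, in which O1-C2 rises to a double bond. C5, C9, C4, C7, C11 and C6 make up a benzene ring, which gives a biaryl. In that ring C5-C9, C5-C6, C4-C7 and C7-C11 gain double-bond character, and C9-C4 and C6-C11, drawn double in the reactant, are ring bonds of the benzene ring.

The zero of every barrier is the reactant at its lowest located minimum; no structure was relaxed in a solvent model: each such model acts on the gas-phase geometries as they are; the barriers told here are electronic energies, all at B3LYP-D3(BJ)/def2-SVP.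

For this step the calculation gives a barrier of 12.9 kcal/mol in the gas phase and of 11.6 kcal/mol in a conductor-like polarizable continuum model of acetonitrile: the change of medium shifts the barrier by -1.3 kcal/mol.

Among the steps counted for the class, 367 in all, eight of ten shifts lie from -1.8 kcal/mol to -0.2 kcal/mol, around a median of -1.0 kcal/mol; this step, itself counted, lies within that span.

As for a further step of this class, the barrier in the conductor-like model of acetonitrile is estimated as the one in the gas phase less 1.0 kcal/mol; the margin on that is 0.8 kcal/mol, the span's greatest distance from the median; what the margin covers is the shift's spread among the counted steps, not a model's error; the margin of this class is larger than half of its median shift (0.8 kcal/mol against 1.0 kcal/mol): in eight of ten counted steps the barrier shifts the same way, by -1.8 kcal/mol at one end and -0.2 kcal/mol at the other.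

For the step at hand, 12.9 kcal/mol less 1.0 kcal/mol gives 11.9 kcal/mol, beside 11.6 kcal/mol computed in the conductor-like model of acetonitrile, so that 0.3 kcal/mol lies between the two, inside the margin; with nothing taken off the gap would be 1.3 kcal/mol.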